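How high is the barrier that the aryl ring of this molecule must cross to turn through the plane of the fused ring system carrying it?

Here is the molecule: `OC[C@H]1O[C@@H](c2n3ncnc([NH2:7])[c:9]3[c:5](-[c:6]3[c:4]([Cl:8])ccc[cH:10]3)[cH:2]2)[C@H](O)[C@@H]1O`.

A five-membered oxygen ring carries a hydroxymethyl group and two hydroxyl groups, and it is joined through a carbon-carbon bond to a fused aromatic pair of rings. That pair joins a five-membered ring, which holds C2, C5 and C9, to a six-membered ring, which holds C9 and a carbon bearing an amino group. A nitrogen and C9 are the atoms the two rings share. A benzene ring hangs from C5 through C6, and the bond C6-C5 is the single link between the two aromatic parts. No bond forms or breaks: this is the passage of two linked aromatic rings through a common plane. The oxygen ring sits on the carbon beyond C2, at the far end of the fused system. The neural network potential OrbMol v2 gave both energies and geometries.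

The next task is to read the edges of the moving part. Around C6-C5, C4 bears a chlorine, C10 bears a hydrogen, C9 belongs to a fused ring and C2 bears a hydrogen Going through the plane brings C4 past C2 and C10 past C9 The atom H7 belongs to the amino group, on the carbon bonded to C9, and it reaches toward the edge where the benzene ring passes.

The drawing leaves several things open. How far from the plane do the rings sit at rest, and how far toward it does the turn carry them? Which atoms come nearest on each edge? Do the linking bond and the angle at C6 give way? Do the two ends lie at the same energy?

The twist about C6-C5 reads 19° in the transition structure, against about 65° in the first minimum and about 70° in the second minimum. The torsion angle C4-C6-C5-C9 is 157° in the transition state. Where C4 passes C2, the nearest approach is Cl8···H2 at 2.42 Å. On the edge where C10 faces C9, the closest contact at the transition state is H10···H7 at 1.77 Å. C6-C5 passes from 1.48 Å in the first minimum to 1.49 Å at the saddle and to 1.48 Å in the second minimum. At the saddle point the angle C10-C6-C5 comes to 122°; it is 120° in the first minimum and 120° in the second minimum. The potential approximates ωB97M-V with def2-TZVPD. The energies come next, and they answer the opening question. Gas-phase electronic energy is meant, measured from the starting minimum, unless noted. The path requires a climb of 17.5 kcal/mol in electronic energy to the saddle point, and it carries a barrier of 19.2 kcal/mol in free energy at 298 K, low modes treated after Grimme. The barrier is that of one initial conformer. End minus start is 0.1 kcal/mol in electronic energy, too little to call one the lower. In free energy at 298 K, the end minus the start is 0.0 kcal/mol. The passage with C4 facing C9 was not computed.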